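`COC(=O)[N-:9]/[N+:6](C)=[N:1]/C.C1C[CH:8]=[CH:2]O1>>COC(=O)[N:9]1[N:6](C)[N:1](C)[C@H:2]2OCC[C@@H:8]12`

`C/[N:1]=[N+:6](\C)[N-:9]C(=O)C(F)(F)F.C1C[CH:8]=[CH:2]O1>>C[N:1]1[N:6](C)[N:9](C(=O)C(F)(F)F)[C@H:8]2CCO[C@@H:2]12`

The two reactions shown share their class: either one, taken from left to right as drawn, is a 1,3-dipolar cycloaddition of an azimine to an alkene.

One group is exchanged between the two reactions as drawn: on N9, the methoxycarbonyl member bears a methoxycarbonyl group and the trifluoroacetyl member a trifluoroacetyl group. On the left-hand side of each reaction stand two separate molecules. One is an open-chain azimine, a row of the three nitrogen atoms N1, N6 and N9, with a methyl group on N1, another on N6, a double bond between N1 and N6, a formal positive charge on N6 and a formal negative charge on N9. The other is a five-membered ring of four carbon atoms and one oxygen atom, with a double bond between C2 and C8; C2 is the ring carbon bonded to the oxygen, and C8 is bonded to a methylene carbon of the ring. On the right-hand side of each reaction stands one molecule, built of two five-membered rings that share the C2-C8 bond: the new ring contains N1, N6, N9, C8 and C2, and the other is the ring of the alkene. The right-hand side has the new bonds N1-C2 and N9-C8. N1-N6 drops to a single bond, C2-C8 drops to a single bond, and the formal charges on N6 and N9 are gone. On both sides, the exchanged group is bonded through its carbonyl carbon to N9, directly on an atom whose bonds change. N6 stands between N9 and N1, and on the right-hand side C8 stands between N9 and C2.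

Reactants and products keep their gas-phase structures, and the solvent model is applied to these in a single-point calculation; one definition serves both members: right-hand side less left-hand side, taken between the separate, relaxed molecules of the two sides; the four reaction energies are electronic energies, computed at B3LYP-D3(BJ)/def2-SVP; lower means more negative or less positive, and a lower member is named only where the two differ by more than 1.0 kcal/mol.

In the gas phase the methoxycarbonyl member shows a reaction energy of -49.0 kcal/mol, the trifluoroacetyl member one of -47.3 kcal/mol: the methoxycarbonyl member is lower in reaction energy by 1.7 kcal/mol.

For the reaction energy in a conductor-like polarizable continuum model of toluene the calculation returns -45.1 kcal/mol for the methoxycarbonyl member and -43.3 kcal/mol for the trifluoroacetyl member; the two differ by 1.8 kcal/mol, with the methoxycarbonyl member the lower.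

On paper, the trifluoroacetyl member's reaction forwards and the methoxycarbonyl member's backwards add up to an exchange, whose energy is the trifluoroacetyl member's reaction energy less the methoxycarbonyl member's.

The methoxycarbonyl member's reaction energy shifts by +3.9 kcal/mol between the gas phase and the conductor-like model of toluene; the trifluoroacetyl member's shifts by +4.0 kcal/mol; that takes the difference from +1.7 kcal/mol to +1.8 kcal/mol: a change of 0.1 kcal/mol.

For this class the count runs over 289 pairs, which draw on 214 reactions: the median shift of a reaction energy is 3.3 kcal/mol in size, the median change of a difference 0.5 kcal/mol; eight in ten differences change by 0.9 kcal/mol or less; a lower member can be named in the gas phase in 224 pairs: in the conductor-like model of toluene the same member is lower in 207, the other in none, and the call is too close in 17; this pair was itself counted.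

For a pair of the class that was not counted, carry the difference in the gas phase over unchanged; eight times out of ten the difference in the conductor-like model of toluene lies within 0.9 kcal/mol of that; of the 224 ranked pairs the ranking survives in 207; for a single reaction energy the median shift is 3.3 kcal/mol, two times the difference's 0.5 kcal/mol or more; the counts compare one setting with the other and give no verdict on the continuum model.

Carried over unchanged, this pair's difference would be off by 0.1 kcal/mol, within the 0.9 kcal/mol allowed; and the methoxycarbonyl member keeps the lower reaction energy from the gas phase to the conductor-like model of toluene.

How often such an estimate holds was counted on some computed cases of the class; for further cases it may hold less often.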